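Look first at what sits on the reacting atoms in `CC[C:3]#[N+:5][CH2-:8].C[C:1]#[C:2]c1ccccc1Cl>>CC[C:3]1=[N:5][CH2:8][C:2](c2ccccc2Cl)=[C:1]1C`. In the left-hand molecule, C3 carries an ethyl group and is joined to N5, which bears the formal plus charge. N5 is joined in turn to C8, a plain methylene end with the formal minus charge. In the alkyne, C1 carries a methyl group, and C2 carries a phenyl ring with a chlorine on the carbon beside the point of attachment. So the two reacting carbons of the alkyne have quite different neighbours. Comparing the two sides of the drawing, C3-C1 forms and C8-C2 forms. C1-C2 and C3-N5 are each drawn triple on the left and double on the right, and the product is a five-membered ring containing N5. The step drawn here, read from left to right, is a 1,3-dipolar cycloaddition of a nitrile ylide to an alkyne.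

A chemist planning this step wants to know two things. How high is the barrier to joining these two molecules? And how far does that figure differ from one level of theory to another?

The saddle point and the minima on both sides were optimised at B3LYP-D3(BJ)/def2-SVP, and each other level is a single point on those same structures. To fix the convention, unless something else is named, an energy here is an electronic energy at B3LYP-D3(BJ)/def2-SVP in the gas phase and a barrier is counted from the separated molecules.

Take the shifts first, one level at a time. With B3LYP-D3(BJ)/def2-SVP as the reference, B3LYP-D3(BJ)/6-31G(d)//B3LYP-D3(BJ)/def2-SVP moves the barrier, counted from the separated molecules, by no more than 1.0 kcal/mol, in electronic energy in the gas phase: the two values count as about the same. Turning to a second method, with B3LYP-D3(BJ)/def2-SVP as the reference, M06-2X/6-31G(d)//B3LYP-D3(BJ)/def2-SVP gives a barrier, counted from the separated molecules, that is 1.6 kcal/mol higher, in electronic energy in the gas phase. For that same method with another basis set, with B3LYP-D3(BJ)/def2-SVP as the reference, M06-2X/def2-TZVP//B3LYP-D3(BJ)/def2-SVP gives a barrier, counted from the separated molecules, that is 4.3 kcal/mol higher, in electronic energy in the gas phase. A third method comes with two basis sets, and for the first of them, with B3LYP-D3(BJ)/def2-SVP as the reference, ωB97X-D/6-311+G(d,p)//B3LYP-D3(BJ)/def2-SVP gives a barrier, counted from the separated molecules, that is 3.8 kcal/mol higher, in electronic energy in the gas phase. For its other basis set, with B3LYP-D3(BJ)/def2-SVP as the reference, ωB97X-D/def2-SVP//B3LYP-D3(BJ)/def2-SVP gives a barrier, counted from the separated molecules, that is 2.7 kcal/mol higher, in electronic energy in the gas phase.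

Now the barriers themselves, starting from the level that supplied the structures. In the calculation, keeping the structures of the saddle point and of the minima on both sides as B3LYP-D3(BJ)/def2-SVP gave them, the barrier in electronic energy above the separated molecules in the gas phase is 4.1 kcal/mol at B3LYP-D3(BJ)/def2-SVP, 3.1 kcal/mol at B3LYP-D3(BJ)/6-31G(d), 5.7 kcal/mol at M06-2X/6-31G(d), 8.4 kcal/mol at M06-2X/def2-TZVP, 7.9 kcal/mol at ωB97X-D/6-311+G(d,p) and 6.8 kcal/mol at ωB97X-D/def2-SVP.

The other figure a chemist looks for is the energy of the whole change, from the separate starting molecules to the five-membered ring, taken in the same order of levels. The starting figure is a -90.6 kcal/mol reaction energy at B3LYP-D3(BJ)/def2-SVP in the gas phase, in electronic energy, between the separate, relaxed molecules of the two sides. Next in the same order stand a -93.6 kcal/mol reaction energy at B3LYP-D3(BJ)/6-31G(d)//B3LYP-D3(BJ)/def2-SVP in the gas phase, in electronic energy, between the separate, relaxed molecules of the two sides and a -96.9 kcal/mol reaction energy at M06-2X/6-31G(d)//B3LYP-D3(BJ)/def2-SVP in the gas phase, in electronic energy, between the separate, relaxed molecules of the two sides. Then come a -89.0 kcal/mol reaction energy at M06-2X/def2-TZVP//B3LYP-D3(BJ)/def2-SVP in the gas phase, in electronic energy, between the separate, relaxed molecules of the two sides and a -95.5 kcal/mol reaction energy at ωB97X-D/6-311+G(d,p)//B3LYP-D3(BJ)/def2-SVP in the gas phase, in electronic energy, between the separate, relaxed molecules of the two sides. The series closes with a -99.2 kcal/mol reaction energy at ωB97X-D/def2-SVP//B3LYP-D3(BJ)/def2-SVP in the gas phase, in electronic energy, between the separate, relaxed molecules of the two sides.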